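The forecaster reasoned from the drawn step alone: `C1CC1[N+:7](=[CH2:9])[O-:2].N#Cc1cccc([C:8]#[CH:6])c1>>N#Cc1cccc([C:8]2=[CH:6][CH2:9][N:7](C3CC3)[O:2]2)c1`. The step drawn here, read from left to right, is a 1,3-dipolar cycloaddition of a nitrone to an alkyne. Partner A is `[CH2:9]=[N+:7]([O-:2])C1CC1`, which bears O2, N7 and C9, and partner B is `[CH:6]#[C:8]c1cccc(C#N)c1`, which bears C6 and C8. In the drawing, N7 bears a formal positive charge and O2 a formal negative charge, and N7 also carries the cyclopropyl group. C6 carries hydrogen, while C8 carries the aryl ring, whose cyano group stands meta to the alkyne. Two bonds form, C9-C6 and O2-C8, and they close a ring of five atoms in the product: O2, N7, C9, C6 and C8. C9-N7 drops to a single bond, and the link between C6 and C8 is drawn as a double bond in the product. The cyclopropyl ring stays on N7, and the cyano group stays on the aryl ring.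

The forecaster reasoned that C6 would be the more accessible and more electrophilic end of the alkyne because the aryl ring would withdraw density. The forecaster mistook C9 for the nucleophilic end of the dipole, which in a nitrone is the oxygen, and expected C9 to reach toward C6 first. The approach of O2 to the aryl-bearing C8 should lag behind. The carbon-carbon distance at the saddle point should be the shorter one, and the carbon-oxygen distance should be the longer. The forecaster argued that an alkyne would react less readily than an alkene because the linear triple bond would have to bend. It reasoned that this cost would set the height of the barrier above the complex. The forecaster pictured a central transition state.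

Unless the sentence names something else, read every energy as electronic energy at ωB97M-V/def2-TZVP on geometries from B3LYP-D3(BJ)/def2-SVP in the gas phase and every barrier as measured from the complex of the two partners. One set of structures, the saddle point and the minima on both sides as optimised at B3LYP-D3(BJ)/def2-SVP, gives a barrier in electronic energy above the complex of the two partners in the gas phase of 13.6 kcal/mol at B3LYP-D3(BJ)/def2-SVP, 15.6 kcal/mol at B3LYP-D3(BJ)/def2-TZVP, 17.4 kcal/mol at M06-2X/6-311+G(d,p), 18.0 kcal/mol at M06-2X/def2-TZVP and 17.5 kcal/mol at ωB97M-V/def2-TZVP. The blind forecast of 19.0 kcal/mol for the barrier in electronic energy above the complex of the two partners at ωB97M-V/def2-TZVP//B3LYP-D3(BJ)/def2-SVP in the gas phase proved 1.5 kcal/mol too high, which counts as a hit. The whole step comes to a reaction energy of -44.0 kcal/mol in electronic energy between the minima at the two ends of the path at ωB97M-V/def2-TZVP//B3LYP-D3(BJ)/def2-SVP in the gas phase.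

The frontier orbitals come next. Partner A has the HOMO of partner A at -6.1 eV at B3LYP-D3(BJ)/def2-SVP and the LUMO of partner A at -0.7 eV at B3LYP-D3(BJ)/def2-SVP. Partner B has the HOMO of partner B at -7.1 eV at B3LYP-D3(BJ)/def2-SVP and the LUMO of partner B at -1.9 eV at B3LYP-D3(BJ)/def2-SVP. The gap from the HOMO of partner B to the LUMO of partner A at B3LYP-D3(BJ)/def2-SVP, 6.4 eV, is larger than the gap from the HOMO of partner A to the LUMO of partner B at B3LYP-D3(BJ)/def2-SVP, 4.2 eV. Reshaping the partners for the saddle point has a price. The electronic distortion energy of partner A at B3LYP-D3(BJ)/def2-SVP in the gas phase, 11.4 kcal/mol, is larger than that of partner B, 9.1 kcal/mol. Opposite that price stands an electronic interaction energy of -14.6 kcal/mol between the two distorted partners at the transition state at B3LYP-D3(BJ)/def2-SVP in the gas phase.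

The saddle point itself carries a single imaginary frequency of 406i cm-1. The path has a single stage. The reacting atoms form a ring of five atoms there. The optimised structure has C9-C6 at 2.07 Å at the transition state. The forecast of 2.20 Å for C9-C6 proved 0.13 Å too long, which counts as a hit. For the bond to oxygen, the structure has O2-C8 at 2.33 Å. The forecast of 2.42 Å for O2-C8 proved 0.09 Å too long, which counts as a hit. The finished ring has C9-C6 at 1.50 Å at the product end of the path and O2-C8 at 1.37 Å.

How far have the bonds come? The bond orders are of Wiberg's kind, in the IAO basis and the charges are IAO charges, at B3LYP-D3(BJ)/def2-SVP. The transition state carries C9-C6 with a bond order of 0.41 at the transition state and O2-C8 with a bond order of 0.22. Of the bonds present in the reactants, the same structure has C9-N7 with a bond order of 1.35, C6-C8 with a bond order of 2.44 and N7-O2 with a bond order of 1.27. Charge has moved as well: partner A has given up 0.07 e of charge at the transition state, and partner B has taken up 0.07 e of charge at the transition state. C9-C6 stands at 40% of its change in bond order at the transition state, and O2-C8 stands at 21% of its change in bond order. At the transition state, O2-C8 is less advanced than C9-C6. C9-C6 makes up 82% of the stretching of the two forming bonds in the imaginary mode, and O2-C8 makes up 18% of the stretching of the two forming bonds in the imaginary mode. The step shows a synchronicity of 0.68 at the transition state. The two forming bonds have made 31% of their change in bond order on average at the transition state. The blind forecast that the transition state would be central does not hold: the saddle point is early.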